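What the forecaster had here: the drawn structures and the bonds that change, and none of the calculation's numbers. The step as drawn:

`N1(C)CCN(c2nc(n[c:5](c2)[Cl:7])NC)CC1.c1ccc[c:9](c1)[O-:1]>>n1c(NC)n[c:5]([O:1][c:9]2ccccc2)cc1N1CCN(CC1)C.[Cl-:7]`

The change drawn is an attack of an anionic nucleophile at a halogen-bearing aromatic carbon.

Reading the drawing: the substrate is a six-membered ring with two nitrogens, and it bears a methylamino group, a methylpiperazinyl group and, on C5, the chlorine Cl7. The phenoxide carries its charge on O1, which is bonded to C9. C5-O1 forms and C5-Cl7 breaks. In the drawn product, O1 is bonded to both C5 and C9, and chloride stands alone.

The forecaster reasoned that the ring nitrogens could take up negative charge pushed into the ring. The forecaster argued that the piperazinyl nitrogen and the methylamino group would donate strongly into the ring. That donation should destabilise any negative charge arriving there. The forecaster judged phenoxide to be a weak, delocalised nucleophile. The charge would have to move from a compact oxygen centre into the deactivated ring. The binding between the two partners should be partly lost at the saddle point. The forecaster inferred the height of the barrier from these costs.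

For the two bonds, the forecaster expected a saddle point lying late with respect to oxygen attack. The carbon-oxygen bond should be well formed there, though clearly longer than in the product. The forecaster also expected a clearly stretched bond to chlorine, since a ring unable to hold extra charge would need substantial loosening.

Now the calculation.

The source of both geometries and energies is OrbMol v2, a neural network potential. Counting starts at the partners' complex, with gas-phase electronic energy.

The step comes out with an 18.3 kcal/mol barrier. The blind forecast of 21.0 kcal/mol for the barrier proved 2.7 kcal/mol too high. The other side of the step stands at a reaction energy of -22.9 kcal/mol, from one end of the path to the other, the products lying together as one complex. The start is one located arrangement of the partners, in one conformer, which need not be the lowest.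

Bond orders next. The charges and the Wiberg bond orders stem from GFN2-xTB. The computation shows a C5-O1 bond order of 0.44 in the transition structure, beside a C5-Cl7 bond order of 0.86 and a C9-O1 bond order of 1.21.

Then the lengths, beginning with the bond to oxygen. The optimised structures have C5-O1 measuring 1.38 Å in the path's last minimum and C5-O1 at 1.81 Å at the saddle. The guess of 1.85 Å for C5-O1 proved 0.04 Å too long.

The bond to chlorine shows C5-Cl7 of length 1.75 Å at the path's reactant end and C5-Cl7 at 1.80 Å in the transition state. The guess of 2.10 Å for C5-Cl7 came out 0.30 Å too long. The potential stands in for ωB97M-V/def2-TZVPD. The energy of the saddle point was lowered by three tenths of a kcal/mol, to match DFT on like steps.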